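`COc1ccc([C:8]2=[CH:4][CH2:5]C[CH2:6]2)cc1`

Notes to self, structures first. The para-methoxyphenyl group sits on C8, and C8 carries the ring double bond to C4. C4 has one hydrogen and is bonded to C5, which holds H5 and one further hydrogen. On the other side of C8 stands C6, which holds H6 and one further hydrogen. C5 and C6 are also joined through a methylene carbon with no label, and that carbon keeps its hydrogens as drawn.

The step as drawn: `COc1ccc([C:8]2=[CH:4][CH2:5]C[CH2:6]2)cc1>>COc1ccc([C:8]2=[CH:6]C[CH:5]=[CH:4]2)cc1.[H][H]`. As drawn, from left to right, this step is a loss of dihydrogen from a five-membered ring (a 1,4-elimination across the ring). Reading the two sides against each other, H5-C5 and C6-H6 break, and H5-H6 forms. C4-C8 drops to a single bond, while C5-C4 and C8-C6 rise to double bonds.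

From the structures alone, what should happen? The forecaster reasoned that two strong carbon-hydrogen bonds had to be weakened before the hydrogen-hydrogen bond could compensate. The forecaster concluded that the step would cost a lot. The forecaster pictured a late transition state with H5 and H6 already close together. The forecaster expected the aryl group on C8 to favour motion at C6-H6 first, since partial pi character between C6 and C8 would be conjugated with the aryl ring. The forecaster reasoned that H6 would then reach toward H5 while H5 was still largely bound to C5. The forecaster concluded that H5-H6 would change before H5-C5. The forecaster expected all of these changes to overlap in a single passage through one transition state, with the path running in one stage.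

Now the calculation. Unless something else is named, an energy here is an electronic energy at B3LYP-D3(BJ)/def2-SVP in the gas phase, and a barrier is counted from the minimum at the reactant end of the path. By bond order is meant the Wiberg bond order in the IAO basis.

Watch H5-H6, H5-C5 and C6-H6 here: 8% into the stretch of the path in which the bonds change, the electronic energy at B3LYP-D3(BJ)/def2-SVP in the gas phase stands at 31.9 kcal/mol above the minimum at the reactant end of the path; H5-H6 is 1.50 Å long (bond order 0.06), H5-C5 is 1.25 Å long (0.84), C6-H6 is 1.22 Å long (0.85).

Where on the path does the transition state lie? The transition state comes at 41% of the stretch of the path in which the bonds change. The blind forecast that the transition state would be late does not hold: judged by how far the bond changes have come at the transition state, 55% on average (under 40% early, over 60% late), the transition state is central; the per cent of the stretch says where it lies on the way, which is another measure.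

How high is the transition state? The calculation gives a 64.5 kcal/mol barrier in electronic energy above the minimum at the reactant end of the path at ωB97M-V/def2-TZVP//B3LYP-D3(BJ)/def2-SVP in the gas phase. Beside it stands a 61.1 kcal/mol barrier in electronic energy above the minimum at the reactant end of the path at B3LYP-D3(BJ)/def2-SVP in the gas phase. The blind forecast of 66.0 kcal/mol for the barrier in electronic energy above the minimum at the reactant end of the path at B3LYP-D3(BJ)/def2-SVP in the gas phase was 4.9 kcal/mol too high.

Do H5-C5 and C6-H6 change one after the other? Along the path H5-C5 and C6-H6 change together, and H5-C5 and C6-H6 are about equally far along at the transition state. The blind forecast that the path would run in one stage holds: along the path the bonds change in one stage.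

Where do H5-H6 and H5-C5 stand against each other? H5-H6 reaches half of its change at 42% of the stretch of the path in which the bonds change, and H5-C5 reaches half of its change at 36% of that stretch. As for the sequence, the blind forecast that H5-H6 would change before H5-C5 along the path has the numbers leaning against it: they put H5-C5 ahead, though not by enough on every measure for a firm call.

Back to H5-H6, H5-C5 and C6-H6 once more: 93% into the stretch of the path in which the bonds change, the electronic energy at B3LYP-D3(BJ)/def2-SVP in the gas phase stands at 44.9 kcal/mol above the minimum at the reactant end of the path; H5-H6 is 0.77 Å long (bond order 0.91), H5-C5 is 2.13 Å long (0.05), C6-H6 is 2.09 Å long (0.06).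

At 93% of that stretch the path is not yet at its end: the energy there lies 13.1 kcal/mol above the minimum at the product end of the path. The step as a whole comes with a 31.8 kcal/mol reaction energy in electronic energy between the minima at the two ends of the path at B3LYP-D3(BJ)/def2-SVP in the gas phase.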